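`Clc1ccccc1[C:6]([CH:8]=[C:10]=[O:3])=[O:4].[CH2:7]=[O:9]>>Clc1ccccc1[C:6]1=[CH:8][C:10](=[O:3])[O:9][CH2:7][O:4]1`

`Clc1ccccc1[C:6]([CH:8]=[C:10]=[O:3])=[O:4].C[CH:7]=[O:9]>>C[C@@H:7]1[O:4][C:6](c2ccccc2Cl)=[CH:8][C:10](=[O:3])[O:9]1`

The pair shown is made of two reactions of a single class: from left to right as drawn, a [4+2] cycloaddition of an alpha-oxoketene with a carbonyl compound to a 1,3-dioxin-4-one each time.

Same in both: the partner `Clc1ccccc1[C:6]([CH:8]=[C:10]=[O:3])=[O:4]`. Reading it off for later: a chlorophenyl ring on C6, the ketone oxygen O4 on C6, then C8, then the ketene carbon C10, which holds O3. The second molecule on the left-hand side is a carbonyl compound with C7 doubly bonded to O9: `C=O` in the hydrogen member, `CC=O` in the methyl member.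

The right-hand side is one molecule each time: `[O:3]=[C:10]1[CH:8]=[C:6](c2ccccc2Cl)[O:4][CH2:7][O:9]1` for the hydrogen member, `C[C@H:7]1[O:9][C:10](=[O:3])[CH:8]=[C:6](c2ccccc2Cl)[O:4]1` for the methyl member. Both have a six-membered ring running C6, C8, C10, O9, C7, O4 and back to C6.

New on the right, for both members: two bonds, O4-C7 and C10-O9. No bond is gone outright as drawn; double bonds are what go. O4-C6 drops to a single bond, C8-C10 drops to a single bond, and C7-O9 drops to a single bond. C6-C8 rises to a double bond.

The one changed group: C7 bears a hydrogen in the hydrogen member and a methyl in the methyl member, in addition to the hydrogen that both share. That group sits directly on an atom whose bonds change: on the left-hand side on the carbonyl carbon, on the right-hand side on the ring carbon between O4 and O9.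

One definition serves both members: right-hand side less left-hand side, taken between the separate, relaxed molecules of the two sides; only the kind of energy changes; level and medium stay B3LYP-D3(BJ)/def2-SVP and the gas phase; the same structures, optimised at B3LYP-D3(BJ)/def2-SVP, are used for both kinds of energy, and the harmonic frequencies come from that level; a difference of 1.0 kcal/mol or less is too close to call; above that, the lower reaction energy is the more negative or less positive one; free energy is meant at 298.15 K, with each molecule as an ideal gas at 1 atm; two molecules end as one in both reactions: translation and rotation are given up for vibration, a loss of entropy that the free energy counts and the electronic energy does not.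

In electronic energy the reaction energy of the hydrogen member is -36.4 kcal/mol and that of the methyl member -34.1 kcal/mol, so that the hydrogen member lies 2.3 kcal/mol lower.

Taken in free energy, the reaction energy is -17.2 kcal/mol in the hydrogen member's case and -14.4 kcal/mol in the methyl member's: a difference of 2.8 kcal/mol, and the hydrogen member lies lower.

The difference, the methyl member's reaction energy less the hydrogen member's, is itself a reaction energy: that of a formal exchange, the methyl member's reaction run forwards and the hydrogen member's run backwards.

As the kind of energy changes, the hydrogen member's reaction energy shifts by +19.2 kcal/mol, the methyl member's by +19.7 kcal/mol; the difference between the two changes by 0.5 kcal/mol, from +2.3 kcal/mol to +2.8 kcal/mol.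

Within the class (824 counted pairs from 468 reactions), 0.4 kcal/mol is the median size of a difference's change, 19.7 kcal/mol that of a reaction energy's shift; in eight pairs out of ten the change is 0.8 kcal/mol or less; for the 551 pairs that can be ranked in electronic energy, the ranking in free energy is the same in 498, reversed in 3 and too close to call in 50; this pair is part of that count.

In the case of one more pair from this class, the difference in free energy can be put equal to the one in electronic energy, a rule that is off by 0.8 kcal/mol or less eight times out of ten; of the 551 ranked pairs the ranking survives in 498; one reaction energy alone shifts by 19.7 kcal/mol in the median, at least double the 0.4 kcal/mol of a difference; the accuracy of the harmonic treatment is not what these counts test.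

Held against that rule, this pair's difference changes by 0.5 kcal/mol, within the rule's 0.8 kcal/mol; in electronic energy as in free energy, the lower reaction energy belongs to the hydrogen member.

How often such an estimate holds was counted on some computed cases of the class; for further cases it may hold less often.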